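At the reactant end of the path, before any bond has started to change, both molecules of the step are still intact: `FC(F)C[C:3]#[CH:4].C[BH:8]C>>C[B:8](C)[C:3](CC(F)F)=[CH2:4]`. On the left stand the terminal alkyne `FC(F)C[C:3]#[CH:4]` and dimethylborane `C[BH:8]C`; on the right stands one product, the alkenylborane `C[B:8](C)[C:3](CC(F)F)=[CH2:4]`. The step drawn here, read from left to right, is a hydroboration of an alkyne by a free monomeric borane, boron and hydrogen adding to one side over four centres.

The alkyne is a chain of four carbons with its triple bond, C3-C4, at one end. C4 is the terminal carbon and bears one hydrogen. C3 is the internal carbon and bears a methylene group. That methylene group is joined to a difluoromethyl group at the other end of the chain, whose carbon carries both fluorine atoms and one hydrogen. The fluorine atoms are therefore attached two bonds away from C3 and stand on neither of the alkyne carbons. In the borane, B8 bears two methyl groups and one hydrogen, H8. Neither molecule carries a formal charge.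

Reading across the arrow, three drawn bonds change, and all of them lie among four atoms: C3, C4, B8 and H8. C3-B8 forms and joins boron to the internal carbon, the one that bears the chain. C4-H8 forms and places the hydrogen from boron on the terminal carbon. B8-H8 breaks, and H8 leaves boron for good. Two bonds thus form and one breaks. C3-C4 is drawn triple on the left and double on the right, and its two carbons stay joined.

In the product, C4 carries two hydrogens, the one it had and the former H8, and has become a methylene end. C3 carries B8, C4 and the chain. B8 carries the two methyl groups and C3, and it has no hydrogen left. The two methyl groups on boron, the methylene group and the difluoromethyl group are drawn alike on both sides of the arrow. A bond's progress is the share made of its change in Wiberg bond order from end to end of the path; the energies, electronic, in the gas phase, at B3LYP-D3(BJ)/def2-SVP, count from the complex of the two partners. 5.5 kcal/mol up to the saddle point, -47.8 kcal/mol from end to end of the path. The saddle point has C3-B8 at 1.81 Å (bond order 0.50), C4-H8 at 1.87 Å (bond order 0.11) and B8-H8 at 1.24 Å (bond order 0.77). 26%: so far, on the mean, the three forming and breaking bonds have come at the saddle point; over 92 steps of the class, computed alike, the median is 28%, and the middle eight tenths run from 21% to 34%: this step lies inside that span. Halved at the median of their reaction energies, -48.9 kcal/mol, these steps show a median of 26% at the saddle points of the more downhill half and of 29% in the other half: 3 points apart, the more downhill half the less far along, but step by step the tie is weak (a correlation of +0.27 between reaction energy and progress; under +0.50): in this class the two halves do not part clearly; this step is of the less downhill half. Three classes, computed alike and ordered by their median reaction energies, each with that median and, behind it, the median of how far the bonds have come at its saddle points: this step's own class, 92 steps: -48.9 kcal/mol, 28%; 176 steps of the kind a six-electron ring closure of a dienylketene to a cyclohexa-2,4-dienone: -29.4 kcal/mol, 26%; 49 steps of the kind a 1,5-shift of a silyl group between the two oxygens of a silyl enol ether of a 1,3-dicarbonyl compound: +0.7 kcal/mol, 50%. Eight of ten or more of the steps of this step's class keep within 7 points of its median; allow for as much on a next step of the class.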